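Question: for the rearrangement `C1CC1[C:8]([O:1][CH2:5][CH:6]=[CH2:2])=[CH2:4]>>C1CC1[C:8](=[O:1])[CH2:4][CH2:2][CH:6]=[CH2:5]`, passing through a boat-shaped ring of six reacting atoms, say how the bonds change along the path, where the transition state lies and how high the barrier is.

The reactant `[CH2:2]=[CH:6][CH2:5][O:1][C:8](=[CH2:4])C1CC1` can be read atom by atom. C8 carries three things: a cyclopropyl ring, the methylene end C4 through a double bond, and the oxygen O1. O1 is joined on its other side to the methylene carbon C5, C5 to C6, and C6 through a double bond to the methylene end C2. The chain C4, C8, O1, C5, C6, C2 therefore has six members, and its two ends are both unsubstituted methylene carbons. In the product `[CH2:5]=[CH:6][CH2:2][CH2:4][C:8](=[O:1])C1CC1` the ends are joined. C4-C2 forms and O1-C5 breaks. C8-O1 rises to a double bond, and C4-C8 drops to a single bond. C5-C6 rises to a double bond, and C6-C2 drops to a single bond. The cyclopropyl ring keeps its place on C8 and becomes the neighbour of a ketone carbonyl group.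

What would one expect from the structures alone? The forecaster reasoned that a boat should cost something over a chair, since the two pi systems would be stacked directly over one another. It thought that the cyclopropyl group would help the developing carbonyl somewhat, and that the bare allyl end would bring no special acceleration. From this the forecaster concluded that the barrier should lie above what it assumed for a chair of the parent system. The forecaster argued that the break at oxygen would run in front of the carbon-carbon closure, since the leaving bond could pass charge to the electronegative atom with the cyclopropyl group assisting. The forecaster judged that the transition state would be central. It also expected a single event with no intermediate.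

Now along the path from the reactant end. Two conventions are needed: unless something else is named, an energy here is an electronic energy at B3LYP-D3(BJ)/def2-SVP in the gas phase, and a barrier is counted from the minimum at the reactant end of the path; and the charges are IAO charges and the bond orders are of Wiberg's kind, in the IAO basis. The place to look at the start is the gap between the two methylene ends and the bond from oxygen to C5: 3% into the stretch of the path in which the bonds change, the electronic energy at B3LYP-D3(BJ)/def2-SVP in the gas phase stands at 15.0 kcal/mol above the minimum at the reactant end of the path; C4-C2 is 2.75 Å long (bond order 0.03), O1-C5 is 1.49 Å long (0.87).

Where does the top of the path lie? In the calculation the transition state lies at 40% of the stretch of the path in which the bonds change. On this position, the blind forecast that the transition state would be central holds: judged by how far the bond changes have come, the transition state is central. There, O1-C5 is further along than C4-C2 at the transition state.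

Which of the two sigma bonds reaches its midpoint at which place? The computed bond orders say that O1-C5 is half changed at 37% of the stretch of the path in which the bonds change, while C4-C2 is half changed at 55% of that stretch. Turning to the sequence: the blind forecast that O1-C5 would change before C4-C2 along the path holds: along the path O1-C5 changes before C4-C2. The forecast that the path would run in one stage holds: along the path the bonds change in one stage.

Close to the product end the same two distances are worth reading again, now with the carbon-carbon contact as the bond and the oxygen as the departed partner: 95% into the stretch of the path in which the bonds change, the electronic energy at B3LYP-D3(BJ)/def2-SVP in the gas phase stands at 2.7 kcal/mol below the minimum at the reactant end of the path; C4-C2 is 1.71 Å long (bond order 0.90), O1-C5 is 2.40 Å long (0.04).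

There remains the height of the climb. The path's own top corresponds to a barrier in electronic energy above the minimum at the reactant end of the path at B3LYP-D3(BJ)/def2-SVP in the gas phase that comes to 28.3 kcal/mol. A single-point energy on the same geometries yields a barrier in electronic energy above the minimum at the reactant end of the path at ωB97M-V/def2-TZVP//B3LYP-D3(BJ)/def2-SVP in the gas phase that comes to 33.7 kcal/mol. As for the height, the blind forecast of 32.0 kcal/mol for the barrier in electronic energy above the minimum at the reactant end of the path at B3LYP-D3(BJ)/def2-SVP in the gas phase lies 3.7 kcal/mol over the calculated value.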